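We start with the ring of six atoms in which the bonds change, and we write it out on the fluoro member: `Br/[CH:1]=[CH:6]/[CH:2]=[CH2:4].FC[CH:3]=[O:9]>>FC[C@@H:3]1[CH2:4][CH:2]=[CH:6][C@H:1](Br)[O:9]1`. Let us walk around that ring on the board. C1, C6, C2 and C4 come from the diene `[CH2:4]=[CH:2]/[CH:6]=[CH:1]/Br`, while C3 and O9 come from the carbonyl group of the aldehyde `[O:9]=[CH:3]CF`. Two bonds form, C4-C3 and C1-O9, and they close the ring of the product `FC[C@@H:3]1[CH2:4][CH:2]=[CH:6][C@H:1](Br)[O:9]1`. Inside that ring, C3-O9 drops to a single bond, C4-C2 drops to a single bond, C6-C1 drops to a single bond, and C2-C6 rises to a double bond. Every member of our series has this same set of reacting atoms, and in every member the bromine stays on C1.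

So where do the members part ways? We look at the aldehyde. Its carbonyl carbon C3 carries a methylene group, and the varied group is bonded to that methylene, outside the ring of reacting atoms. In the fluoro member, a single fluorine stands directly on the methylene. The other three carry a substituted phenyl ring there: `O=CCc1cc(F)cc(F)c1` for the 3,5-difluorophenyl member, `O=CCc1ccc(Br)cc1` for the 4-bromophenyl member and `O=CCc1c(F)c(F)c(F)c(F)c1F` for the pentafluorophenyl member. That gives us two groups as drawn, one with a halogen on the methylene and three with a halogenated phenyl ring on it.

Two questions go on the board now. How high is the barrier in each member, and which other quantity changes from member to member along with it?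

Unless something else is named, barriers are counted from the separated molecules and given in electronic energy, in the gas phase, at ωB97M-V/def2-TZVP//B3LYP-D3(BJ)/def2-SVP. We begin with one pair of neighbours, and the barrier in electronic energy above the separated molecules at ωB97M-V/def2-TZVP//B3LYP-D3(BJ)/def2-SVP in the gas phase for the fluoro member, 21.8 kcal/mol, and that for the 3,5-difluorophenyl member, 22.1 kcal/mol, are about the same. Now the other pair: the barrier in electronic energy above the separated molecules at ωB97M-V/def2-TZVP//B3LYP-D3(BJ)/def2-SVP in the gas phase for the 4-bromophenyl member, 22.2 kcal/mol, and that for the pentafluorophenyl member, 22.9 kcal/mol, are about the same. Across the series the calculation finds a range of 1.1 kcal/mol between the lowest and the highest value of the barrier in electronic energy above the separated molecules at ωB97M-V/def2-TZVP//B3LYP-D3(BJ)/def2-SVP in the gas phase in the series. Beside it we can put a range of 0.5 kcal/mol between the lowest and the highest value of the barrier in electronic energy above the separated molecules at B3LYP-D3(BJ)/def2-SVP in the gas phase in the series.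

Let us take one quantity at a time, beginning with the energy of the whole reaction, from the two reactants to the closed ring. We write down a reaction energy of -33.4 kcal/mol in electronic energy between the separate, relaxed molecules of the two sides at ωB97M-V/def2-TZVP//B3LYP-D3(BJ)/def2-SVP in the gas phase for the fluoro member. Beside it goes a reaction energy of -32.5 kcal/mol in electronic energy between the separate, relaxed molecules of the two sides at ωB97M-V/def2-TZVP//B3LYP-D3(BJ)/def2-SVP in the gas phase for the 3,5-difluorophenyl member. Then comes a reaction energy of -32.3 kcal/mol in electronic energy between the separate, relaxed molecules of the two sides at ωB97M-V/def2-TZVP//B3LYP-D3(BJ)/def2-SVP in the gas phase for the 4-bromophenyl member. The fourth entry is a reaction energy of -31.8 kcal/mol in electronic energy between the separate, relaxed molecules of the two sides at ωB97M-V/def2-TZVP//B3LYP-D3(BJ)/def2-SVP in the gas phase for the pentafluorophenyl member.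

Next we turn to the saddle point itself. Bond orders are Wiberg bond orders in the IAO basis, at B3LYP-D3(BJ)/def2-SVP. Where on the path does it stand? The transition state is early in all four members. Which of the two new bonds has come further, and does the group on the methylene alter that? We go through the members one by one. C4-C3 has covered 50% of the way to its product bond order at the transition state of the fluoro member, and C1-O9 has covered 28% of the way to its product bond order. C4-C3 has covered 54% of the way to its product bond order at the transition state of the 3,5-difluorophenyl member, and C1-O9 has covered 25% of the way to its product bond order. C4-C3 has covered 54% of the way to its product bond order at the transition state of the 4-bromophenyl member, and C1-O9 has covered 25% of the way to its product bond order. C4-C3 has covered 53% of the way to its product bond order at the transition state of the pentafluorophenyl member, and C1-O9 has covered 27% of the way to its product bond order. At the transition state of the pentafluorophenyl member, C4-C3 is further along than C1-O9.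

One last question for the board: how evenly do the two new bonds change in each member? We note a synchronicity of 0.71 at the transition state of the fluoro member and a synchronicity of 0.64 at the transition state of the 3,5-difluorophenyl member. Under those we add a synchronicity of 0.64 at the transition state of the 4-bromophenyl member and a synchronicity of 0.68 at the transition state of the pentafluorophenyl member.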